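The question is how far along its path the saddle point of this step lies, and where that places the step among others of its class.

At the reactant end of the path, before any bond has started to change, the molecule is a bridged bicyclic ketone, and the reaction as drawn is `C[C:9]1=[C:2](c2ccccc2)[C@@H:8]2CC[C@H:5]1[C:3]2=[O:1]>>C[C:9]1=[CH:5]CC[CH:8]=[C:2]1c1ccccc1.[C-:3]#[O+:1]`. The step drawn here, read from left to right, is a cheletropic loss of carbon monoxide from a cyclic ketone to a diene.

The reactant `C[C:9]1=[C:2](c2ccccc2)[C@@H:8]2CC[C@H:5]1[C:3]2=[O:1]` has seven carbon atoms in its bicyclic skeleton. C8 and C5 are the two bridgeheads, and each carries one hydrogen. Three bridges join them. One bridge is the single carbonyl carbon C3, which bears the ketone oxygen O1 and nothing else beyond its bonds to C8 and C5. Another is the alkene pair C2 and C9, with C2 bonded to C8 and C9 bonded to C5. The third is a chain of two methylene groups. C2 carries a phenyl group and C9 carries a methyl group. C8 therefore stands next to the phenyl-bearing carbon and C5 stands next to the methyl-bearing carbon, and the two ends of the carbonyl bridge differ in these neighbours.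

Now the changes, read from the drawings. C8-C3 breaks and C5-C3 breaks, in the same step. These are the two bonds that break, and no new bond forms between atoms that were unbonded. C3 and O1 leave as carbon monoxide, `[C-:3]#[O+:1]`, and C3-O1 rises to a triple bond, drawn with a formal negative charge on C3 and a formal positive charge on O1. In the six-membered carbon ring that remains, C8-C2 rises to a double bond, C9-C5 rises to a double bond, and C2-C9 drops to a single bond. That ring is the diene `C[C:9]1=[CH:5]CC[CH:8]=[C:2]1c1ccccc1`, built from C8, C2, C9, C5 and the two methylene groups. C8 and C5, stereocentres in the reactant, are its two diene termini, each with one hydrogen. C2 and C9 are its two inner diene carbons. The phenyl group stays on C2 and the methyl group stays on C9 along the whole path.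

A bond's progress is the share made of its change in Wiberg bond order from end to end of the path; the energies, electronic, in the gas phase, at B3LYP-D3(BJ)/def2-SVP, count from the minimum at the reactant end of the path. This step's barrier is 36.2 kcal/mol and its reaction energy +9.8 kcal/mol. The saddle point has C8-C3 at 2.04 Å (bond order 0.42) and C5-C3 at 2.16 Å (bond order 0.36). At the saddle point the two breaking bonds have come 57% of their way on the mean; its class, 333 steps computed alike, has a median of 58%, with eight of ten from 56% to 60%: this step lies at the lower edge of that span. These steps split at their median reaction energy, +28.4 kcal/mol: the less uphill half has its saddle points at a median of 57%, the other half at 58%: in this class the two halves do not part clearly; this step is of the less uphill half. Its class beside two others computed alike, in the order of their median reaction energies; each gives that median and the median of how far the bonds have come at the saddle points: a 1,3-dipolar cycloaddition of a diazo compound to an alkyne, 233 steps: -44.0 kcal/mol, 27%; a Wolff rearrangement, 90 steps: -23.2 kcal/mol, 40%; this step's class, 333 steps: +28.4 kcal/mol, 58%. At the more reliable ωB97M-V/def2-TZVP the median reaction energy for the Wolff rearrangement would be about -33 kcal/mol in place of -23.2 kcal/mol.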